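`N/C=C(\O)N[CH:8]=[O:2].[H][H]`

The forecaster thought of this step as an addition with no catalyst: dihydrogen going across the carbon-oxygen double bond of the formyl group. You can read the changes off the drawing. C8-Ha forms, O2-Hb forms, Hb-Ha breaks, and C8-O2 drops to a single bond. At the transition state the reacting atoms form a ring of four atoms.

So what should such a motion cost? The forecaster reasoned that the two hydrogens would have to part unevenly. Ha should move as a hydride to C8, and Hb should move as a proton to O2. The forecaster argued that dihydrogen would have no orbital overlapping well with both ends of the double bond at once. It reasoned that the barrier should come chiefly from these demands.

And the groups around the formyl carbon? Those should matter only in the second order. The forecaster argued that donation from the nitrogen lone pair would make C8 less electrophilic and O2 more basic. The first effect should slow the hydride, and the second should help the proton. It reasoned that losing this donation should raise the barrier a little above that of a plain aldehyde. The forecaster judged that the polarization should help the uneven character of the transition state.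

What about the geometry? The forecaster pictured the hydrogen-hydrogen bond strongly stretched at the transition state. It expected the new carbon-hydrogen bond to be still long. The forecaster concluded that the transition state should lie late, since the breaking bond would be largely gone and the product bonds well formed.

Now turn to the calculation, and fix the names: partner A is `[H][H]`, which bears Hb and Ha, and partner B is `N/C=C(\O)N[CH:8]=[O:2]`, which bears O2 and C8. The level is B3LYP-D3(BJ)/def2-SVP in the gas phase and the energies are given in electronic energy, unless something else is named; a barrier is counted from the complex of the two partners.

How high is the climb, then? The calculation arrives at a 67.3 kcal/mol barrier in electronic energy above the complex of the two partners at B3LYP-D3(BJ)/def2-SVP in the gas phase. The blind forecast of 68.0 kcal/mol for the barrier in electronic energy above the complex of the two partners at B3LYP-D3(BJ)/def2-SVP in the gas phase came out 0.7 kcal/mol too high, which counts as a hit. For the whole step you have a 0.8 kcal/mol reaction energy in electronic energy between the minima at the two ends of the path at B3LYP-D3(BJ)/def2-SVP in the gas phase.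

Where does the climb go? The electronic distortion energy of partner A at B3LYP-D3(BJ)/def2-SVP in the gas phase, 46.8 kcal/mol, is larger than that of partner B, 15.8 kcal/mol. Next comes an electronic interaction energy of 6.8 kcal/mol between the two distorted partners at the transition state at B3LYP-D3(BJ)/def2-SVP in the gas phase. And the frontier orbitals? The gap from the HOMO of partner A to the LUMO of partner B, 11.9 eV, is larger than the gap from the HOMO of partner B to the LUMO of partner A, 7.3 eV.

Now take the geometry, bond by bond. The hydrogen molecule comes in with an Hb-Ha distance of 0.76 Å at the reactant end of the path. The optimised structure has an Hb-Ha distance of 1.29 Å at the transition state. The forecast of 1.05 Å for Hb-Ha came out 0.24 Å too short. Look next at the bond to carbon. The same structure shows a C8-Ha distance of 2.00 Å. The forecast of 1.45 Å for C8-Ha came out 0.55 Å too short. You then reach a C8-Ha distance of 1.12 Å at the product end of the path. And on the oxygen side? You find an O2-Hb distance of 1.11 Å at the transition state, then an O2-Hb distance of 0.97 Å at the product end of the path.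

The motion over the top of the barrier carries a single imaginary frequency of 1936i cm-1. Of the stretching of the three forming and breaking bonds in the imaginary mode, Hb-Ha makes up 66%.

By bond order is meant the Wiberg bond order in the IAO basis, by charge the IAO charge. Follow the electrons now. The two hydrogens begin with Ha with a charge of -0.04 e at the reactant end of the path and Hb with a charge of 0.02 e. Those same atoms reach Ha with a charge of -0.47 e at the transition state and Hb with a charge of 0.30 e. Between the two molecules, partner A has taken up 0.17 e of charge at the transition state, and partner B has given up 0.17 e of charge at the transition state.

The remaining question: how far have the bonds come? Take the new bond to carbon: C8-Ha has covered 24% of the way to its product bond order at the transition state. On the oxygen side, O2-Hb has covered 58% of the way to its product bond order. For the bond that breaks, Hb-Ha has covered 71% of the way to its product bond order. On average the three forming and breaking bonds stand at 51% of their change in bond order. The blind forecast that the transition state would be late does not hold: this is a central transition state.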